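`CC(=O)[N-:6]/[N+:8](C)=[N:3]/C.C1CC1[CH:1]=[CH2:4]>>CC(=O)[N:6]1[N:8](C)[N:3](C)[CH2:4][C@@H:1]1C1CC1`

`C/[N:3]=[N+:8](\C)[N-:6]C(=O)C(F)(F)F.C1CC1[CH:1]=[CH2:4]>>C[N:3]1[N:8](C)[N:6](C(=O)C(F)(F)F)[C@H:1](C2CC2)[CH2:4]1`

The pair shown is made of two reactions of a single class: from left to right as drawn, a 1,3-dipolar cycloaddition of an azimine to an alkene each time.

The single change between the two structures lies on N6: the acetyl member bears an acetyl group there, the trifluoroacetyl member a trifluoroacetyl group, whose three fluorine atoms replace the three hydrogen atoms of the acetyl methyl group. On the left-hand side of each member stand two separate molecules. One is the azimine, an open chain of three nitrogen atoms, N3, N8 and N6, drawn with a double bond between N3 and N8, a positive formal charge on N8 and a negative formal charge on N6; N3 and N8 each carry a methyl group. The other is an alkene, with C1 double-bonded to the terminal C4 and a cyclopropyl group on C1. The right-hand side of each member is one molecule, built around a saturated ring of five atoms: N6, N8, N3, C4 and C1. Two bonds are new in it, N3-C4 and N6-C1. N3-N8 drops to a single bond, C4-C1 drops to a single bond, and the formal charges on N8 and N6 are gone. The changed group stands on an atom whose bonds change, on each side: its carbonyl carbon is bonded to N6, which on the left-hand side is the charged end of the nitrogen chain and on the right-hand side the ring atom bonded to C1 and N8. The fluorine atoms of the trifluoroacetyl member sit on the carbon bonded to that carbonyl carbon.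

Either member's reaction energy is a difference between the separate, relaxed molecules of the two sides: right-hand side less left-hand side; the four reaction energies are electronic energies, computed for the gas phase; the structures of reactants and products were optimised once, at B3LYP-D3(BJ)/def2-SVP, and both levels use them; which member has the lower, that is the more negative, reaction energy is said only for differences above 1.0 kcal/mol.

The acetyl member has a reaction energy of -51.4 kcal/mol at M06-2X/def2-TZVP, the trifluoroacetyl member one of -44.4 kcal/mol, so that the acetyl member lies 7.0 kcal/mol lower.

The acetyl member's reaction energy at ωB97M-V/def2-TZVP amounts to -53.5 kcal/mol, the trifluoroacetyl member's to -46.4 kcal/mol; the difference comes to 7.1 kcal/mol, and the lower value belongs to the acetyl member.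

Run the trifluoroacetyl member's reaction forwards and the acetyl member's backwards, on paper: the energy of that exchange is the trifluoroacetyl member's reaction energy less the acetyl member's.

The acetyl member's reaction energy shifts by -2.1 kcal/mol between M06-2X/def2-TZVP and ωB97M-V/def2-TZVP; the trifluoroacetyl member's shifts by -2.0 kcal/mol; with its sign, the difference is +7.0 kcal/mol before and +7.1 kcal/mol after the change, 0.1 kcal/mol apart.

Within the class (289 counted pairs from 214 reactions), signs aside, the median is 2.0 kcal/mol for a reaction energy's shift and 0.4 kcal/mol for a difference's change, and 0.7 kcal/mol bounds the change in eight pairs out of ten; 215 pairs can be ranked at M06-2X/def2-TZVP, and at ωB97M-V/def2-TZVP the ranking is unchanged in 208, reversed in none and lost, as too close, in 7; that count includes this pair.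

On a further pair from this class, take the difference as it stands at M06-2X/def2-TZVP and use that value at ωB97M-V/def2-TZVP: eight pairs out of ten stay within 0.7 kcal/mol; the lower member stays the lower in 208 of 215 pairs that can be ranked; for a single reaction energy the median shift is 2.0 kcal/mol, two times the difference's 0.4 kcal/mol or more; agreement between the two settings is counted; the accuracy of either level is a separate matter.

Held against that rule, this pair's difference changes by 0.1 kcal/mol, within the rule's 0.7 kcal/mol; at M06-2X/def2-TZVP as at ωB97M-V/def2-TZVP, the lower reaction energy belongs to the acetyl member.

How often such an estimate holds was counted on some computed cases of the class; for further cases it may hold less often.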